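In `Br[C:5]#[N+:2][O-:8].CCS(=O)(=O)[C:7]#[N:4]>>CCS(=O)(=O)[c:7]1[o:8][n:2][c:5](Br)[n:4]1`, you have to make C5-N4 and O8-C7. As drawn, from left to right, this step is a 1,3-dipolar cycloaddition of a nitrile oxide to a cyano group. What are the two molecules? The nitrile oxide, `[O-:8][N+:2]#[C:5]Br`, is a chain of four atoms: bromine on C5, a triple bond from C5 to N2, and O8 on N2, with the positive formal charge on N2 and the negative one on O8. The cyano compound, `CCS(=O)(=O)[C:7]#[N:4]`, has an ethylsulfonyl group on C7, joined through its sulfur, and a triple bond from C7 to N4. Which ends meet? C5, the carbon with the bromine, takes N4, and O8 takes C7, the carbon with the sulfonyl group. What has to break? No atom leaves its partner: C5-N2 and N4-C7, triple bonds as drawn, stand as ring bonds in the product. And what comes out? The product is `CCS(=O)(=O)[c:7]1[n:4][c:5](Br)[n:2][o:8]1`, a five-membered ring running through C7, O8, N2, C5 and N4, with no formal charge on any atom. No structure was relaxed in a solvent model: each such model acts on the gas-phase geometries as they are; the barriers told here are electronic energies, all at B3LYP-D3(BJ)/def2-SVP; every barrier is taken from the separated molecules. This step's barrier is 4.2 kcal/mol in the gas phase and 6.2 kcal/mol in a conductor-like polarizable continuum model of toluene: the change of medium shifts the barrier by +2.0 kcal/mol. Taking the 66 counted steps of the class together, a median shift of +2.0 kcal/mol is found, and a span of +1.4 kcal/mol to +2.7 kcal/mol for eight of ten; this step, itself counted, lies within that span. With a further step of the class in view, to get the barrier in the conductor-like model of toluene, add 2.0 kcal/mol to the one in the gas phase; the margin on that is 0.7 kcal/mol, the span's greatest distance from the median; the margin takes up the spread of the shift: how near a continuum model comes to a real solvent is another matter. Put to this step, the rule gives 4.2 kcal/mol plus 2.0 kcal/mol, or 6.2 kcal/mol: to the tenth the barrier computed in the conductor-like model of toluene; had nothing been added, 2.0 kcal/mol would lie between the two.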